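Let us start with what is drawn on the board. One partner is `c1ccc([CH:7]=[N+:4]=[N-:8])cc1`: C7 carries a hydrogen and a phenyl ring, and it is joined through N4 to the terminal nitrogen N8, with the formal charges on N4 and N8. The other is `C[C:3]1=[CH:5]C(=O)OC1=O`, a ring of five atoms in which C3 bears a methyl group, C5 bears a hydrogen, and each of the two sits next to a carbonyl group. In the product `C[C@:3]12C(=O)OC(=O)[C@H:5]1[C@H:7](c1ccccc1)[N:4]=[N:8]2` C7-C5 forms and N8-C3 forms, and the reacting atoms make a ring of five atoms at the transition state.

What would we say with no computer at hand? The forecaster reasoned that the two carbonyl groups leave the alkene short of electrons and should bring the frontier levels of the partners close. It thought that the phenyl group stabilises the starting dipole and would push the barrier up somewhat. The methyl-bearing carbon that must become quaternary was expected to add to the climb as well. For the reaction energy the forecaster argued that pi bonds are exchanged for sigma bonds, which should release a good deal of energy. It expected the loss of conjugation and the fused product ring to take some of that back.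

Now we need a convention: what follows is electronic energy at ωB97M-V/def2-TZVP on geometries from B3LYP-D3(BJ)/def2-SVP in the gas phase wherever nothing else is named, with each barrier counted from the separated molecules. For this saddle point we get a barrier in electronic energy above the separated molecules at ωB97M-V/def2-TZVP//B3LYP-D3(BJ)/def2-SVP in the gas phase that comes to 9.0 kcal/mol. On the height of the climb, the blind forecast of 12.0 kcal/mol for the barrier in electronic energy above the separated molecules at ωB97M-V/def2-TZVP//B3LYP-D3(BJ)/def2-SVP in the gas phase came out 3.0 kcal/mol too high. Across the whole step we find a -31.5 kcal/mol reaction energy in electronic energy between the separate, relaxed molecules of the two sides at ωB97M-V/def2-TZVP//B3LYP-D3(BJ)/def2-SVP in the gas phase. The blind forecast of -31.0 kcal/mol for the reaction energy in electronic energy between the separate, relaxed molecules of the two sides at ωB97M-V/def2-TZVP//B3LYP-D3(BJ)/def2-SVP in the gas phase came out 0.5 kcal/mol too high, which counts as a hit.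

Next we walk through the kinds of energy. Zero-point energy is the vibrational energy that a molecule keeps even in its lowest vibrational state. Once it is included, going from electronic energy to electronic energy with zero-point energy at B3LYP-D3(BJ)/def2-SVP in the gas phase raises the barrier, counted from the separated molecules, by 1.2 kcal/mol. One kind further, going from electronic energy to enthalpy at B3LYP-D3(BJ)/def2-SVP in the gas phase moves the barrier, counted from the separated molecules, by 0.8 kcal/mol, which counts as about the same. With the thermal terms in place the calculation yields a barrier in free energy (harmonic, 1 atm) above the separated molecules at ωB97M-V/def2-TZVP//B3LYP-D3(BJ)/def2-SVP in the gas phase that comes to 23.3 kcal/mol. Treating the low modes differently leaves us with a barrier in free energy (low modes after Grimme, 1 atm) above the separated molecules at ωB97M-V/def2-TZVP//B3LYP-D3(BJ)/def2-SVP in the gas phase that comes to 24.4 kcal/mol. Changing the standard state of the harmonic value, we arrive at a barrier in free energy (harmonic, 1 M) above the separated molecules at ωB97M-V/def2-TZVP//B3LYP-D3(BJ)/def2-SVP in the gas phase that comes to 21.4 kcal/mol.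

What remains is the starting point of the count. The two partners form a complex, and from there the same saddle point has a barrier in electronic energy above the complex of the two partners at ωB97M-V/def2-TZVP//B3LYP-D3(BJ)/def2-SVP in the gas phase that comes to 17.3 kcal/mol.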